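The bonds to make and break, by atom label, can be read off this drawing: `C1CC1[C:1](C1CC1)=[S+:8][O-:3].C[C:2]#[C:5]Br>>C[C:2]1=[C:5](Br)[O:3][S:8][C:1]1(C1CC1)C1CC1`. As drawn, from left to right, this step is a 1,3-dipolar cycloaddition of a sulfine (a thiocarbonyl oxide) to an alkyne. Two new bonds are needed, C1-C2 and O3-C5. No bond breaks outright as drawn; C1-S8 drops to a single bond, and C2-C5, a triple bond on the left, drops to a double bond. The left side has two molecules. The sulfine `[O-:3][S+:8]=[C:1](C1CC1)C1CC1` has a sulfur, S8, double-bonded to C1 and single-bonded to O3, with a formal plus charge on S8 and a formal minus charge on O3. Its C1 carries two cyclopropyl groups and no hydrogen. The alkyne `C[C:2]#[C:5]Br` has a methyl group on C2 and a bromine on C5. The right side has one molecule, `C[C:2]1=[C:5](Br)[O:3][S:8][C:1]1(C1CC1)C1CC1`, which carries no formal charge. It is a five-membered ring of three carbons, one sulfur and one oxygen, running C1, C2, C5, O3, S8 and back to C1. Here C1 is a saturated carbon bearing both cyclopropyl groups. The ring's double bond joins C2, which bears the methyl group, to C5, which bears the bromine and O3.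

Each reaction energy is taken between the separate, relaxed molecules of the two sides; one set of geometries, optimised at B3LYP-D3(BJ)/def2-SVP, serves both levels; electronic energies in the gas phase are used throughout. For this step the calculation gives a reaction energy of -48.8 kcal/mol at B3LYP/def2-SVP and of -59.7 kcal/mol at B3LYP-D3(BJ)/def2-SVP; the shift is -10.9 kcal/mol. Over 679 counted steps of this class, the same change of level shifts the reaction energy by -8.7 kcal/mol in the median, by -10.6 kcal/mol to -6.5 kcal/mol in eight of ten; among those counted, this step lies under that span. As to a further step of the class, take 8.7 kcal/mol off its reaction energy at B3LYP/def2-SVP to estimate the one at B3LYP-D3(BJ)/def2-SVP, give or take 2.2 kcal/mol, as far as that span reaches from the median; that margin is on the change of level alone. For this step the rule yields -48.8 kcal/mol less 8.7 kcal/mol, that is -57.5 kcal/mol, where B3LYP-D3(BJ)/def2-SVP gives -59.7 kcal/mol; the difference, 2.2 kcal/mol, is inside the margin; a step beyond the span's end nearer the median can still lie inside the margin, which is the span's longer side. The def2-SVP basis is too small for the bonds of oxidised sulfur. This step's reaction energy is better taken from ωB97M-V/def2-TZVP, which on the same geometries gives -50.9 kcal/mol.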